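In `C[N-:8][N+:1]#[C:2]C(F)(F)F.[CH2:6]=[CH2:5]>>C[N:8]1[N:1]=[C:2](C(F)(F)F)[CH2:6][CH2:5]1`, C2-C6 and N8-C5 have to be made: what gets broken, and how far can I carry this step's numbers to a further one?

As drawn, from left to right, this step is a 1,3-dipolar cycloaddition of a nitrile imine to an alkene.

Let us take the left side one molecule at a time. The nitrile imine is an open chain. N8 carries a methyl group and a formal negative charge. N1 stands between N8 and C2 and carries a formal positive charge. N1 and C2 are joined by a triple bond, and C2 carries a trifluoromethyl group. Its partner is ethene, whose two methylene ends, C5 and C6, are joined by a double bond. On the right stands one neutral molecule with a five-membered ring, its members in order being N8, N1, C2, C6 and C5. The new bonds are both single: C2-C6 joins the carbon bearing the trifluoromethyl group to one methylene end, and N8-C5 joins the nitrogen bearing the methyl group to the other. Nothing is broken outright: no bonded pair of the left side stands apart on the right. C6-C5 drops to a single bond. C2-N1 is drawn triple on the left and double on the right, where it is the one double bond of the ring. The product shows no formal charge on N8 or N1.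

The energies are electronic, in the gas phase; both levels are run on one set of geometries, from B3LYP-D3(BJ)/def2-SVP; a reaction energy is the difference between the separate, relaxed molecules of the two sides. The reaction energy of this step is -71.7 kcal/mol at B3LYP-D3(BJ)/def2-SVP, -75.5 kcal/mol at ωB97M-V/def2-TZVP: the reaction energy shifts by -3.8 kcal/mol. Over 323 counted steps of this class, shifts run from -6.4 kcal/mol to -2.9 kcal/mol in eight cases of ten, with a median of -5.1 kcal/mol; this step is among those counted and lies inside that span. With a further step of this class in hand, take 5.1 kcal/mol off the value at B3LYP-D3(BJ)/def2-SVP, and the result estimates its reaction energy at ωB97M-V/def2-TZVP, usually to within 2.2 kcal/mol, that span's farthest reach from its median; such a margin covers the move from one level to the other and says nothing of the error left at the second. This step by the rule: -71.7 kcal/mol less 5.1 kcal/mol comes to -76.8 kcal/mol; at ωB97M-V/def2-TZVP the calculation gives -75.5 kcal/mol, 1.3 kcal/mol away, inside the margin.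

How often such an estimate holds was counted on some computed cases of the class; for further cases it may hold less often.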